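The step as drawn is `O=C(C(F)(F)F)[C:2]#[N+:5][S-:4].C/[CH:8]=[N:7]/C>>C[C@@H:8]1[C:2](C(=O)C(F)(F)F)=[N:5][S:4][N:7]1C`. C2 carries a carbonyl group, and that carbonyl bears a trifluoromethyl group. C2 is triple-bonded to N5, which holds the formal positive charge, and S4 beyond it holds the formal negative one. In the other molecule, C8 carries a methyl group and a hydrogen, and N7 carries a methyl group. Two bonds form, C2-C8 and S4-N7. C8-N7 drops to a single bond. C2-N5 is drawn triple on the left and double on the right. The product as drawn holds a five-membered ring.

The step drawn here, read from left to right, is a 1,3-dipolar cycloaddition of a nitrile sulfide to an imine. This way round is computed here as a rival to the other one; whether partners of these two kinds take it in an experiment is not said here.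

What has to be known before a barrier for this step can be quoted? Which kind of energy is meant, and from which zero is it counted? How far does the number move when either choice is changed?

Those terms come first: energies are given in electronic energy at ωB97M-V/def2-TZVP//B3LYP-D3(BJ)/def2-SVP in the gas phase, unless something else is named, and a barrier is counted from the separated molecules. The saddle point of this step carries a barrier of 12.0 kcal/mol in electronic energy above the separated molecules at ωB97M-V/def2-TZVP//B3LYP-D3(BJ)/def2-SVP in the gas phase.

What does zero-point energy do to that figure? With this term included, the calculation has a barrier of 12.8 kcal/mol in electronic energy with zero-point energy above the separated molecules at ωB97M-V/def2-TZVP//B3LYP-D3(BJ)/def2-SVP in the gas phase. The enthalpy of activation is the enthalpy of the transition state minus that of the starting point of the count. For this saddle point, the calculation arrives at a barrier of 12.3 kcal/mol in enthalpy above the separated molecules at ωB97M-V/def2-TZVP//B3LYP-D3(BJ)/def2-SVP in the gas phase.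

What happens once free energy is asked for? The saddle point then carries a barrier of 25.8 kcal/mol in free energy (harmonic, 1 atm) above the separated molecules at ωB97M-V/def2-TZVP//B3LYP-D3(BJ)/def2-SVP in the gas phase. Do the low modes need a treatment of their own? Treated after Grimme, they give a barrier of 26.2 kcal/mol in free energy (low modes after Grimme, 1 atm) above the separated molecules at ωB97M-V/def2-TZVP//B3LYP-D3(BJ)/def2-SVP in the gas phase. The standard state has to be named as well. With harmonic modes, the change of standard state brings a barrier of 23.9 kcal/mol in free energy (harmonic, 1 M) above the separated molecules at ωB97M-V/def2-TZVP//B3LYP-D3(BJ)/def2-SVP in the gas phase. The low-mode treatment in that standard state brings a barrier of 24.3 kcal/mol in free energy (low modes after Grimme, 1 M) above the separated molecules at ωB97M-V/def2-TZVP//B3LYP-D3(BJ)/def2-SVP in the gas phase.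

Each of these counts begins at the separated molecules. Yet the two molecules also form a complex, and that minimum is a starting point of its own. From the complex, the saddle point carries a barrier of 21.7 kcal/mol in electronic energy above the complex of the two partners at ωB97M-V/def2-TZVP//B3LYP-D3(BJ)/def2-SVP in the gas phase. In free energy, the same start gives a barrier of 21.8 kcal/mol in free energy (low modes after Grimme, 1 M) above the complex of the two partners at ωB97M-V/def2-TZVP//B3LYP-D3(BJ)/def2-SVP in the gas phase.

How far apart do the two zeros lie at the level that supplied the geometries? In the calculation, counted from the complex of the two partners the barrier in electronic energy at B3LYP-D3(BJ)/def2-SVP in the gas phase is 13.0 kcal/mol higher than counted from the separated molecules. The depth of the complex is no sharp number here: in a double-zeta basis close partners borrow each other's basis functions, and that lowers both the complex and the transition state by a few kcal/mol against the separated molecules.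

Where does the step lead? The path shows a -21.3 kcal/mol reaction energy in electronic energy between the minima at the two ends of the path at B3LYP-D3(BJ)/def2-SVP in the gas phase. The step has a -36.1 kcal/mol reaction energy in electronic energy between the minima at the two ends of the path at ωB97M-V/def2-TZVP//B3LYP-D3(BJ)/def2-SVP in the gas phase.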